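Student: Given `O=[S@:3]1[O:6][CH2:4][CH:2]=[CH:1][C@H:9]1c1ccccc1Cl>>O=[S:3]=[O:6].Clc1ccccc1/[CH:9]=[CH:1]/[CH:2]=[CH2:4]`, which bonds change, and how high is the barrier?

Tutor: C9-S3 and C4-O6 are the two bonds that have to break. As drawn, from left to right, this step is a retro-hetero-Diels-Alder loss of sulfur dioxide from a sultine to a diene. The reactant, `O=[S@:3]1[O:6][CH2:4][CH:2]=[CH:1][C@H:9]1c1ccccc1Cl`, is a six-membered ring of S3, O6, C4, C2, C1 and C9. S3 is a stereocentre: this sulfur atom carries a doubly bonded oxygen outside the ring and has ring bonds to O6 and C9. C9, the second stereocentre, bears one hydrogen and a phenyl ring with chlorine on the carbon next to the point of attachment. C4 is a methylene carbon between O6 and C2, and C1 and C2 share the ring's double bond. Breaking C9-S3 and C4-O6 cuts the ring in two places. One fragment is `O=[S:3]=[O:6]`, in which O6-S3 rises to a double bond. The other is `[CH2:4]=[CH:2]/[CH:1]=[CH:9]/c1ccccc1Cl`, in which C9-C1 rises to a double bond, drawn trans, C2-C4 rises to a double bond, and C1-C2 drops to a single bond. Geometries from B3LYP-D3(BJ)/def2-SVP; on them electronic energies in the gas phase, barriers from the reactant at its lowest located minimum. +5.5 kcal/mol: by so much this step's barrier moves from B3LYP-D3(BJ)/def2-SVP, 18.2 kcal/mol, to ωB97M-V/def2-TZVP, 23.7 kcal/mol. Eight of ten of the 324 steps of its class computed alike show a move between +3.7 kcal/mol and +7.9 kcal/mol, with a median of +5.6 kcal/mol: this step lies inside that span. For a next step computed alike expect the barrier at ωB97M-V/def2-TZVP within 2.3 kcal/mol of its barrier at B3LYP-D3(BJ)/def2-SVP plus the class's median: in the class itself that held for eight of ten or more of the steps. With nothing added this step's barriers at B3LYP-D3(BJ)/def2-SVP and at ωB97M-V/def2-TZVP lie 5.5 kcal/mol apart; with the median added the sum reads 23.8 kcal/mol and misses by 0.1 kcal/mol: within the allowance. This step is itself among the 324 steps counted.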